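How high is the barrier for the addition of `COC(=O)[N+:1](=[O:9])[O-:6]` to `[CH2:2]=[CH:8]C(=O)OC`, and which number deserves that name?

Two bonds have to form, O9-C2 and O6-C8. O9-N1 drops to a single bond, and C2-C8 drops to a single bond. O9 and O6 both stay on N1 and both gain a carbon neighbour, so a ring closes through N1, O9, C2, C8 and O6, with the ester group on C8. At the transition state the reacting atoms form a ring of five atoms, in an endo arrangement, with a carbonyl group s-cis to the reacting double bond beside it.

This one saddle point can be quoted in several ways, and two things must be named with any height given for it. Which kind of energy is meant? Above which minimum is the height taken?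

What follows is electronic energy at ωB97M-V/def2-TZVP on geometries from B3LYP-D3(BJ)/def2-SVP in the gas phase wherever nothing else is named, with each barrier counted from the separated molecules. On that footing the calculation has a barrier in electronic energy above the separated molecules at ωB97M-V/def2-TZVP//B3LYP-D3(BJ)/def2-SVP in the gas phase that comes to 18.1 kcal/mol. What does the next term on the ladder do? With zero-point energy included, the step shows a barrier in electronic energy with zero-point energy above the separated molecules at ωB97M-V/def2-TZVP//B3LYP-D3(BJ)/def2-SVP in the gas phase that comes to 19.6 kcal/mol. Enthalpy comes next, with a barrier in enthalpy above the separated molecules at ωB97M-V/def2-TZVP//B3LYP-D3(BJ)/def2-SVP in the gas phase that comes to 18.7 kcal/mol.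

The free energy of activation is the difference in Gibbs free energy between the transition state and the starting point of the count, at a stated temperature and standard state. In the harmonic treatment the step has a barrier in free energy (harmonic, 1 atm) above the separated molecules at ωB97M-V/def2-TZVP//B3LYP-D3(BJ)/def2-SVP in the gas phase that comes to 33.9 kcal/mol. How much hangs on the treatment of the low modes? That variant yields a barrier in free energy (low modes after Grimme, 1 atm) above the separated molecules at ωB97M-V/def2-TZVP//B3LYP-D3(BJ)/def2-SVP in the gas phase that comes to 34.0 kcal/mol. And the standard state? Moving to the molar one, the harmonic treatment has a barrier in free energy (harmonic, 1 M) above the separated molecules at ωB97M-V/def2-TZVP//B3LYP-D3(BJ)/def2-SVP in the gas phase that comes to 32.0 kcal/mol. The low-mode variant on the same standard state has a barrier in free energy (low modes after Grimme, 1 M) above the separated molecules at ωB97M-V/def2-TZVP//B3LYP-D3(BJ)/def2-SVP in the gas phase that comes to 32.1 kcal/mol.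

From where else can the count start? The calculation also has a barrier in electronic energy above the complex of the two partners at ωB97M-V/def2-TZVP//B3LYP-D3(BJ)/def2-SVP in the gas phase that comes to 27.2 kcal/mol. The free-energy counterpart is a barrier in free energy (low modes after Grimme, 1 atm) above the complex of the two partners at ωB97M-V/def2-TZVP//B3LYP-D3(BJ)/def2-SVP in the gas phase that comes to 29.4 kcal/mol. How far apart do the two zeros lie? Counted from the complex of the two partners the barrier in electronic energy at B3LYP-D3(BJ)/def2-SVP in the gas phase is 12.0 kcal/mol higher than counted from the separated molecules. The depth of the complex is no sharp number here: in a double-zeta basis close partners borrow each other's basis functions, and that lowers both the complex and the transition state by a few kcal/mol against the separated molecules.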